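The step to be worked out is `O=C1N[C:7](=O)[C:4]12[C:8](=O)[NH:2]2>>[H]/[N:2]=[c:4]1/c(=O)[nH][c:7](=O)[c:8]1=O`, a rearrangement of one molecule into one molecule. How high is the barrier, and how long are C7-C8, C7-C4 and C8-N2 at the transition state? The convention of the answer is this: energies are given in electronic energy at B3LYP-D3/TZVP in the gas phase, unless something else is named, and a barrier is counted from the reactant as the data set optimised it on its own. Bond orders and charges are ours, at B3LYP-D3(BJ)/def2-SVP on the geometries of the RGD1 data set; the energies are that set's own, at B3LYP-D3/TZVP; the set assigned the saddle point to this reaction with a trained classifier, and it reports no path followed from it at a DFT level.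

What do the drawn structures say? In the reactant `O=C1N[C:7](=O)[C:4]12[NH:2][C:8]2=O`, C4 is a spiro atom shared by two rings. One ring has four atoms and holds C4, two carbonyl carbons and an N-H group; C7 is one of these carbonyl carbons. The other ring has three atoms: C4, the carbonyl carbon C8 and N2, which bears a hydrogen. The product `[H]/[N:2]=[c:4]1/c(=O)[nH][c:7](=O)[c:8]1=O` holds a single ring of five atoms, and N2 stands outside it.

Which bonds change? C7-C8 forms, C7-C4 breaks and C8-N2 breaks. C4-N2 is drawn single in the reactant and rises to a double bond in the product. The reacting atoms C7, C4, N2 and C8 make up a ring of four atoms at the transition state.

What would one expect for the geometry? The forecaster pictured an acyl shift joined to the opening of the three-membered ring. It reasoned that the migrating carbon would bridge its old and new partners in a three-centre arrangement. The forecaster thought that both partial bonds should be of like length, and that the breaking one should be slightly the shorter.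

The calculation places the saddle point at lengths of 2.36 Å for C7-C8 and 2.01 Å for C7-C4 and 2.42 Å for C8-N2 at the transition state. On the new bond: the forecast of 1.98 Å for C7-C8 came out 0.38 Å too short. On the breaking carbon-carbon bond: the forecast of 1.90 Å for C7-C4 came out 0.11 Å too short, which counts as a hit.

How far has each bond changed in that picture? For what comes next, the bond orders are of Wiberg's kind, in the IAO basis and the charges are IAO charges, at B3LYP-D3(BJ)/def2-SVP on the data set's geometries. The calculation gives a C7-C8 bond order of 0.18 at the transition state, and C7-C8 stands at 20% of its change in bond order. For the two breaking bonds, C7-C4 stands at 65% of its change in bond order, and C8-N2 stands at 80% of its change in bond order. The bond between C4 and the nitrogen shows a C4-N2 bond order of 1.58. On the position of the saddle point: this is a central transition state.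

What would one expect for the height? The forecaster reasoned that turning two small rings into one five-membered conjugated ring should give a large driving force. It reasoned also that a carbon-carbon bond would have to be broken substantially before the new bonding gave much back. The forecaster concluded that the barrier should be surmountable but not small.

For the climb the calculation gives a 41.9 kcal/mol barrier in electronic energy at B3LYP-D3/TZVP in the gas phase (above the reactant as the data set optimised it on its own). On that height: the blind forecast of 28.0 kcal/mol for the barrier in electronic energy at B3LYP-D3/TZVP in the gas phase (above the reactant as the data set optimised it on its own) came out 13.9 kcal/mol too low.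

What of the two sides against each other? The calculation gives a reaction energy in electronic energy at B3LYP-D3/TZVP in the gas phase (between the molecules of the two sides, each as the data set optimised it on its own) that comes to -32.0 kcal/mol. For the way back it gives a 74.0 kcal/mol reverse barrier in electronic energy at B3LYP-D3/TZVP in the gas phase (above the product as the data set optimised it on its own).

Answer: a barrier of 41.9 kcal/mol in electronic energy at B3LYP-D3/TZVP in the gas phase (above the reactant as the data set optimised it on its own); C7-C8 at 2.36 Å and C7-C4 at 2.01 Å and C8-N2 at 2.42 Å at the transition state.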